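Two bonds have to be made in `C[C:9](C)=[S+:7][O-:4].CCC[C:3]#[C:5]C>>CCC[C:3]1=[C:5](C)[O:4][S:7][C:9]1(C)C`: C9-C3 and O4-C5. The step drawn here, read from left to right, is a 1,3-dipolar cycloaddition of a sulfine (a thiocarbonyl oxide) to an alkyne. Do any bonds have to break outright? None does: C9-S7 drops to a single bond and C3-C5 drops to a double bond. What are the two partners? The sulfine `C[C:9](C)=[S+:7][O-:4]` has a C9 that carries two methyl groups and is double-bonded to S7. You will see a formal positive charge on S7 and a formal negative charge on O4, the oxygen bound to S7. The alkyne `C[C:5]#[C:3]CCC` has its triple bond between C3, which bears a propyl group, and C5, which bears a methyl group. And what is new in the product `CCC[C:3]1=[C:5](C)[O:4][S:7][C:9]1(C)C`? You now have a five-membered ring made up of C3, C5, O4, S7 and C9, and it carries no formal charges. C9 is a saturated ring carbon, while C3 and C5 are the two ends of a ring double bond. Both barriers are electronic energies in the gas phase, counted from the complex of the two partners, on geometries from B3LYP-D3(BJ)/def2-SVP. From B3LYP-D3(BJ)/def2-SVP to B3LYP-D3(BJ)/def2-TZVP this step's barrier goes from 24.4 kcal/mol to 29.3 kcal/mol: by +4.9 kcal/mol. The moves of 50 steps computed alike in its class have the median +4.8 kcal/mol; eight of ten of those steps lie between +3.8 kcal/mol and +5.7 kcal/mol: this step lies inside that span. What carries over to a next step computed alike is the barrier at B3LYP-D3(BJ)/def2-SVP plus the class's median, with an allowance of 1.0 kcal/mol, as an estimate of the barrier at B3LYP-D3(BJ)/def2-TZVP: of the steps counted, eight of ten or more bear that out. The bare distance between this step's two barriers is 4.9 kcal/mol; after the median is added the sum, 29.2 kcal/mol, stands 0.1 kcal/mol away, within the allowance. This step is one of the 50 steps counted.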